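I start with the drawing: `[H]/[N:8]=[CH:4]/[C:2](N)(CC(C)C)[CH3:5]>>[NH2+:8]=[CH-:4].CC(C)C[C:2](N)=[CH2:5]`. C2 carries four groups: an amino group, an isobutyl chain, the methyl carbon C5 and the imine carbon C4. C4 is double-bonded to N8, and N8 holds a hydrogen of its own. H5 is one of the hydrogens on C5.

Now I read the changes. H5 leaves C5, so C5-H5 breaks. H5 ends up on N8, so N8-H5 forms. C2-C4 breaks as well, and C2-C5 rises to a double bond. Two molecules come out. The small one holds C4 and N8, with a formal minus on C4 and a formal plus on N8. The other keeps the amino group and the isobutyl chain on C2.

I commit to the structures from B3LYP-D3(BJ)/def2-SVP, the level at which the saddle point and the minima on both sides were optimised, in the gas phase. Two further levels, B3LYP/def2-SVP and M06-2X/def2-TZVP, are single points on those same structures. My questions are plain. What does each further level do to the barrier? How high is the barrier at each level? What is the reaction energy at each?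

I fix the convention now: energies are given in electronic energy at B3LYP-D3(BJ)/def2-SVP in the gas phase, unless something else is named, and a barrier is counted from the minimum at the reactant end of the path.

I take the level with the same basis set next. Set against B3LYP-D3(BJ)/def2-SVP, B3LYP/def2-SVP//B3LYP-D3(BJ)/def2-SVP moves the barrier, counted from the minimum at the reactant end of the path, by 0.5 kcal/mol, which counts as about the same, both in electronic energy in the gas phase. Then I turn to the level with another functional and another basis set. Set against B3LYP-D3(BJ)/def2-SVP, M06-2X/def2-TZVP//B3LYP-D3(BJ)/def2-SVP raises the barrier, counted from the minimum at the reactant end of the path, by 5.5 kcal/mol, both in electronic energy in the gas phase.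

Those are the shifts. Now I want the barriers themselves, in the same order, opening with the geometry's own level. Keeping the structures of the saddle point and of the minima on both sides as B3LYP-D3(BJ)/def2-SVP gave them, the barrier in electronic energy above the minimum at the reactant end of the path in the gas phase is 67.5 kcal/mol at B3LYP-D3(BJ)/def2-SVP, 67.1 kcal/mol at B3LYP/def2-SVP and 73.0 kcal/mol at M06-2X/def2-TZVP.

One question remains: the energy between the two ends of the path. I keep the same order of levels. The step starts with a reaction energy of 45.3 kcal/mol in electronic energy between the minima at the two ends of the path at B3LYP-D3(BJ)/def2-SVP in the gas phase. Next comes a reaction energy of 43.2 kcal/mol in electronic energy between the minima at the two ends of the path at B3LYP/def2-SVP//B3LYP-D3(BJ)/def2-SVP in the gas phase. The remaining level gives a reaction energy of 46.6 kcal/mol in electronic energy between the minima at the two ends of the path at M06-2X/def2-TZVP//B3LYP-D3(BJ)/def2-SVP in the gas phase.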